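`Cl[c:7]1o[cH:3][cH:5][cH:2]1.O=C[C:6](Cl)=[CH2:1]`

Both reactions start from a furan ring that carries one group on C7 and from the same partner, `[CH2:1]=[C:6](Cl)C=O`. The ring is `Cl[c:7]1[cH:2][cH:5][cH:3]o1` in the chloro member and `CC[c:7]1[cH:2][cH:5][cH:3]o1` in the ethyl member. C7 and C3 are the two ring carbons joined to the ring oxygen, and C3 bears a hydrogen. On the partner, C1 is the methylene end, and C6 bears a chlorine atom and the aldehyde group. Two bonds form, C7-C1 and C3-C6. C2-C5 rises to a double bond, while C7-C2, C5-C3 and C1-C6 each drop to a single bond. The chloro case is written out as `Cl[c:7]1o[cH:3][cH:5][cH:2]1.O=C[C:6](Cl)=[CH2:1]>>O=C[C@@:6]1(Cl)[C@H:3]2O[C@:7](Cl)([CH:2]=[CH:5]2)[CH2:1]1`. In the product, the oxygen bridges C3 and C7. The one change replaces a chlorine atom on C7 with an ethyl group, and C7 gains a bond in the reaction, so the varied group sits directly on a reacting atom.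

From the structures one would expect the partner to be electron-poor and the furan to supply the electron density. The barrier should depend mainly on how the group on C7 changes the electron richness of the ring. The forecaster reasoned that the ethyl group would act as a donor and would raise the occupied orbitals of the ring. The forecaster argued that chlorine would lower those orbitals through its inductive pull and would deactivate the ring toward this partner. The forecaster concluded that the ethyl member should have the lower barrier by a clear but moderate gap.

Barriers are counted from the separated molecules; unless something else is named they are given in electronic energy, in the gas phase, at ωB97M-V/def2-TZVP//B3LYP-D3(BJ)/def2-SVP. On the direction of the change, the blind forecast that the ethyl member would have the lower barrier holds: the barrier in electronic energy above the separated molecules at ωB97M-V/def2-TZVP//B3LYP-D3(BJ)/def2-SVP in the gas phase for the ethyl member, 16.2 kcal/mol, is lower than that for the chloro member, 17.6 kcal/mol. The blind forecast of 2.5 kcal/mol for the gap by which the ethyl member would lie below the other, both barriers taken in electronic energy above the separated molecules at ωB97M-V/def2-TZVP//B3LYP-D3(BJ)/def2-SVP in the gas phase, came out 1.1 kcal/mol too large, which counts as a hit. In the calculation, the barrier in electronic energy above the separated molecules at ωB97M-V/def2-TZVP//B3LYP-D3(BJ)/def2-SVP in the gas phase of the chloro member lies 1.4 kcal/mol above that of the ethyl member.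

Now the two transition states. Charges are IAO charges and bond orders are Wiberg bond orders in the IAO basis, at B3LYP-D3(BJ)/def2-SVP. The bond to ask about next is C7-C1, which forms at the carbon that carries the varied group. Its counterpart is C3-C6, which forms at the other carbon joined to the ring oxygen. Set side by side, the two members are about the same in the C7-C1 distance, the C3-C6 distance, the charge on C3, the charge on C1 and the charge on C6, all at the transition state. Each member's two bonds can also be read against each other. At the transition state of the ethyl member, C7-C1 is further along than C3-C6, and C7-C1 at the transition state of the ethyl member, 1.86 Å, is shorter than C3-C6, 2.56 Å. At the transition state of the chloro member, C3-C6 is less advanced than C7-C1, and C3-C6 at the transition state of the chloro member, 2.54 Å, is longer than C7-C1, 1.89 Å.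

What charge sits on C7, the atom that carries the varied group? In the optimised structures, the charge on C7 at the transition state of the ethyl member, 0.21 e, is more positive than that at the transition state of the chloro member, 0.18 e. How far along the path do the saddle points lie? The transition state is central in both members. Where does the step end? The reaction energy in electronic energy between the separate, relaxed molecules of the two sides at ωB97M-V/def2-TZVP//B3LYP-D3(BJ)/def2-SVP in the gas phase for the chloro member, -16.6 kcal/mol, is lower than that for the ethyl member, -15.0 kcal/mol. The comparison closes with a second pair of barriers, in which the barrier in electronic energy above the separated molecules at B3LYP-D3(BJ)/def2-SVP in the gas phase for the chloro member, 12.3 kcal/mol, is higher than that for the ethyl member, 11.1 kcal/mol.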